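Bonds to make and break, reading `C[CH:9](C)[NH:4][CH:6]=[O:2]>>[H]/[N:4]=[CH:6]/[O:2][CH:9](C)C`: C9-O2 forms, C9-N4 breaks. In this step, as in every member of its class, a carbon-oxygen bond forms, a carbon-nitrogen bond breaks, a carbon-nitrogen single bond becomes a double bond and a carbon-oxygen double bond becomes a single bond; the members are steps that start from one molecule, all from two public data sets and recomputed here. Membership goes by the changing bonds and by which of them share an atom, not by what else the molecule bears; the largest member has 10 non-hydrogen atoms. The reactant is the formamide of isopropylamine, six non-hydrogen atoms in all. Its chain runs C9, N4, C6, O2: C9 is the central carbon of the isopropyl group, N4 the amide nitrogen, C6 the formyl carbon, and O2 the carbonyl oxygen, double-bonded to C6. Beyond the chain, C9 carries two methyl groups and one hydrogen, N4 carries one hydrogen, and C6 carries one hydrogen. Neither side of the arrow has a formal charge. The isopropyl group is on N4 in the reactant and on O2 in the product, at the other end of the stretch N4, C6, O2. At the saddle point the reacting atoms C9, N4, C6 and O2 form a ring of four atoms. The product is the isopropyl imidate of formic acid. New in it are the C9-O2 single bond and the N4-C6 double bond, and C6-O2 drops to a single bond: N4 now bears its hydrogen and C6 alone, O2 links C6 to C9, and C6 bears its hydrogen, N4 and O2. In this class one molecule passes through the saddle point; its barriers here are measured from the minimum at the reactant end of the path, at B3LYP-D3(BJ)/def2-SVP, gas phase, on that level's own geometries and harmonic frequencies. No vibration is ever at rest; what all of them keep at absolute zero is the zero-point energy, and its change enters the barrier. The electronic barrier of this step, 69.2 kcal/mol, becomes 66.5 kcal/mol with zero-point energy: the correction amounts to -2.7 kcal/mol. 111 of this class's steps give a median correction of -2.5 kcal/mol; their middle four fifths span -2.8 kcal/mol to -1.6 kcal/mol; the step told here lies inside that range. A margin of 0.9 kcal/mol around the electronic barrier less 2.5 kcal/mol took in at least four in five of these steps: keep it for a further step. Checked on this step itself: 66.7 kcal/mol from the rule, 66.5 kcal/mol from the calculation, a distance of 0.2 kcal/mol, inside the margin.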